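Which bonds have to be made and broken between the named atoms of `[H]/N=[C:1](/C#N)[O:6][CH:8]=O>>[H]/N=[CH:1]/C#N.O=[C:8]=[O:6]`? In this step a carbon-hydrogen bond forms, a carbon-hydrogen bond breaks, a carbon-oxygen bond breaks and a carbon-oxygen single bond becomes a double bond; the steps of its class, steps that start from one molecule, taken from two public data sets and computed anew, all share this pattern of bonds between the same elements. The sorting looks at the changing bonds and at which of them share an atom, at nothing beyond in the molecule; the members hold up to 9 non-hydrogen atoms.

What is the starting molecule? In `[H]/N=[C:1](/C#N)[O:6][CH:8]=O` the carbon C1 has three neighbours: a nitrogen that bears one hydrogen and is joined to C1 by a double bond, the carbon of a cyano group, and the oxygen O6. O6 links C1 to C8, the carbon of a formyl group. C8 bears H8 and a doubly bonded oxygen. Neither side of the reaction carries a formal charge.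

Which atoms take part in the change? There are four: C1, O6, C8 and H8. H8 stands on C8 and has to reach C1, and those two carbons are linked through O6 in the reactant. C1-H8 forms, C8-H8 breaks and C1-O6 breaks. O6-C8 rises to a double bond.

What stands at the saddle point? There the reacting atoms C1, O6, C8 and H8 form a ring of four atoms.

What comes out? Two molecules leave the step: `[H]/N=[CH:1]/C#N`, with a hydrogen on C1 in place of O6, and `O=[C:8]=[O:6]`, carbon dioxide, made of C8 and its two oxygens.

Barriers from the minimum at the reactant end of the path, in electronic energy, in the gas phase, on geometries optimised at B3LYP-D3(BJ)/def2-SVP. -2.8 kcal/mol: by so much this step's barrier moves from M06-2X/def2-TZVP, 71.4 kcal/mol, to ωB97M-V/def2-TZVP, 68.6 kcal/mol. Its class, 64 steps computed alike, has a median of -2.3 kcal/mol for that change, with eight of ten from -2.9 kcal/mol to -1.5 kcal/mol: this step lies inside that span. Take the barrier at M06-2X/def2-TZVP of a next step computed alike and add the median of its class; the barrier at ωB97M-V/def2-TZVP should lie within 0.8 kcal/mol of that: eight of ten or more of the counted steps lay inside. This step's own barriers, 71.4 kcal/mol at M06-2X/def2-TZVP and 68.6 kcal/mol at ωB97M-V/def2-TZVP, differ by 2.8 kcal/mol; the sum with the median, 69.1 kcal/mol, is 0.5 kcal/mol off, within the allowance. This step belongs to the 64 steps counted.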